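On the reacting atoms of `O=C1CC[N+:6](=[CH2:4])[N-:8]1.CS(=O)(=O)[C:2](C)=[CH2:1]>>CS(=O)(=O)[C@@:2]1(C)[CH2:4][N:6]2CCC(=O)[N:8]2[CH2:1]1`, the drawing places a methyl group and a methylsulfonyl group on C2 and a ring carbonyl group next to N8. As drawn, from left to right, this step is a 1,3-dipolar cycloaddition of an azomethine imine to an alkene. The dipole is a five-membered ring made of N6, N8, the carbonyl carbon and two methylene carbons. It carries a positive formal charge on N6 and a negative formal charge on N8, and C4 is an exocyclic methylene end doubly bonded to N6. The alkene is an open-chain molecule whose double bond joins C2 to C1, a methylene end. On the product side, two bonds are new: C4-C2 and N8-C1. C4-N6 drops to a single bond, and C2-C1 drops to a single bond. The product is neutral, with neither formal charge left on N6 or N8. Its new five-membered ring holds C1, C2, C4, N6 and N8, and this ring shares both nitrogen atoms, and the bond between them, with the ring of the dipole. C2 is a stereocentre in the product, bearing C1, C4 and its two groups. The comparison is of electronic energies in the gas phase; the geometries come from B3LYP-D3(BJ)/def2-SVP and stay the same at both levels; a reaction energy is the difference between the separate, relaxed molecules of the two sides. From B3LYP-D3(BJ)/def2-SVP to B3LYP-D3(BJ)/def2-TZVP this step's reaction energy goes from -47.8 kcal/mol to -34.9 kcal/mol: the reaction energy shifts by +12.9 kcal/mol. For this class (238 counted steps), the median shift is +8.8 kcal/mol, with eight of ten between +8.0 kcal/mol and +10.1 kcal/mol; among those counted, this step lies over that span. With a further step of this class in hand, the class's rule gives its reaction energy at B3LYP-D3(BJ)/def2-TZVP as the one at B3LYP-D3(BJ)/def2-SVP plus 8.8 kcal/mol, with a margin of 1.3 kcal/mol, that span's farthest reach from its median; that margin is on the change of level alone. Worked on this step, -47.8 kcal/mol plus 8.8 kcal/mol makes -39.0 kcal/mol, against -34.9 kcal/mol at B3LYP-D3(BJ)/def2-TZVP, a gap of 4.1 kcal/mol, outside the margin. This step's reaction energy is better taken from ωB97M-V/def2-TZVP, which on the same geometries gives -46.5 kcal/mol.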